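`COC(=O)C[N+:9](=[CH2:1])[O-:6].N#CC[N:8]=[CH2:7]`

What happens in the ring of five atoms C1, N9, O6, C7 and N8 when the cyanomethyl group on N8 is swapped for a cyclopropyl group?

Let us begin with that ring and build it slowly. The reaction as drawn is `COC(=O)C[N+:9](=[CH2:1])[O-:6].N#CC[N:8]=[CH2:7]>>COC(=O)C[N:9]1[CH2:1][N:8](CC#N)[CH2:7][O:6]1`. The dipole `[CH2:1]=[N+:9]([O-:6])CC(=O)OC` brings C1, N9 and O6, with the positive formal charge on N9 and the negative one on O6. The imine `[CH2:7]=[N:8]CC#N` brings N8 and C7. C1-N8 forms and O6-C7 forms, so a ring closes. In the drawing, C1-N9 drops to a single bond and N8-C7 drops to a single bond.

The other member starts from the imine `[CH2:7]=[N:8]C1CC1` and ends at `COC(=O)C[N:9]1[CH2:1][N:8](C2CC2)[CH2:7][O:6]1`. The two members differ in that one group and in nothing else. It sits on N8, an atom that gains a bond, so the change stands directly on the reacting ring.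

That leaves several open questions. How high is the barrier in each member? Does the swap show at C1-N8, the bond to the atom carrying the group, or at O6-C7, across the ring? How evenly do the bonds form, and where does the step end?

Take the energies now, and keep their convention in mind: unless something else is named, an energy here is an electronic energy at ωB97M-V/def2-TZVP on geometries from B3LYP-D3(BJ)/def2-SVP in the gas phase and a barrier is counted from the separated molecules. In the calculation, going from the cyanomethyl member to the cyclopropyl member raises the barrier in electronic energy above the separated molecules at ωB97M-V/def2-TZVP//B3LYP-D3(BJ)/def2-SVP in the gas phase by 1.7 kcal/mol, from 6.4 kcal/mol to 8.1 kcal/mol.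

Next come the two transition states. For the progress of each bond, the bond orders are of Wiberg's kind, in the IAO basis, at B3LYP-D3(BJ)/def2-SVP. N8 carries the group, and the bond to ask about now is C1-N8. The optimised structures have C1-N8 at 1.98 Å and O6-C7 at 2.03 Å at the transition state of the cyanomethyl member, and C1-N8 at 1.97 Å and O6-C7 at 2.13 Å at the transition state of the cyclopropyl member. The two members are about the same in the C1-N8 distance and the mean share of their change in bond order that the two forming bonds have made, all at the transition state.

Now turn across the ring to O6-C7, the bond that joins the imine carbon to the oxygen of the dipole. O6-C7 at the transition state of the cyclopropyl member, 2.13 Å, is longer than that bond at the transition state of the cyanomethyl member, 2.03 Å.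

How do the two new bonds stand against each other in the cyanomethyl member? C1-N8 and O6-C7 are about equally far along at the transition state of the cyanomethyl member.

How evenly do the bonds form in each member? The synchronicity at the transition state of the cyanomethyl member, 0.97, is larger than that at the transition state of the cyclopropyl member, 0.88.

And where does the step end? The reaction energy in electronic energy between the separate, relaxed molecules of the two sides at ωB97M-V/def2-TZVP//B3LYP-D3(BJ)/def2-SVP in the gas phase for the cyclopropyl member, -28.8 kcal/mol, is higher than that for the cyanomethyl member, -30.2 kcal/mol.

For a second look at the barriers, note that the barrier in electronic energy above the separated molecules at B3LYP-D3(BJ)/def2-SVP in the gas phase for the cyclopropyl member, 4.2 kcal/mol, is higher than that for the cyanomethyl member, 1.1 kcal/mol.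

And the O6-C7 distance at the transition state, how does it go with the barrier in this pair?

In this pair the lower barrier in electronic energy above the separated molecules at ωB97M-V/def2-TZVP//B3LYP-D3(BJ)/def2-SVP in the gas phase goes with the shorter O6-C7 distance at the transition state.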